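What can be read off the drawn structures before any number is asked for? The methyl member is `C/[N:1]=[C:6](N)/[C:7](N)=[CH:8]\C`, the amino member `C/[N:1]=[C:6](N)/[C:7](N)=[CH:8]\N`. In both, a chain of four atoms runs from the imine nitrogen N1 over C6 and C7 to the alkene carbon C8. N1 carries a methyl group, C6 and C7 each carry an amino group, and C8 carries one hydrogen and the group that varies: methyl in one member, amino in the other. The varied group therefore sits directly on an atom that gains a bond. In the products, `C[C@H:8]1[C:7](N)=[C:6](N)[N:1]1C` and `C[N:1]1[C:6](N)=[C:7](N)[CH:8]1N`, C8-N1 is a new bond and closes a four-membered ring. C7-C8 drops to a single bond, C6-C7 rises to a double bond, and C6-N1 drops to a single bond.

What would one guess from this alone? The forecaster reasoned that the amino group on C8 would push its lone pair through the chain toward the imine and would stabilise the open reactant. It expected this conjugation to be given up as C8 turns and becomes saturated, so that the amino member would have to make up for the lost stabilisation. The forecaster thought the methyl group would give the reactant little of that kind. It also expected the lone pair on N1 to repel the donor terminus. The forecaster therefore expected the methyl member to have the lower barrier.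

Before any energy, the convention has to be known: what follows is electronic energy at B3LYP-D3/TZVP in the gas phase wherever nothing else is named, with each barrier counted from the reactant as the data set optimised it on its own. The energies are the RGD1 data set's own, at B3LYP-D3/TZVP; the set assigned each saddle point to its reaction with a trained classifier and reports no path followed from any of them at a DFT level; bond orders and charges are ours, at B3LYP-D3(BJ)/def2-SVP on the data set's geometries. On which member comes out below the other: the blind forecast that the methyl member would have the lower barrier does not hold: the barrier in electronic energy at B3LYP-D3/TZVP in the gas phase (above the reactant as the data set optimised it on its own) for the methyl member, 51.4 kcal/mol, is higher than that for the amino member, 50.2 kcal/mol. As to the size of the gap, the blind forecast of 3.0 kcal/mol for the gap by which the methyl member would lie below the other, both barriers taken in electronic energy at B3LYP-D3/TZVP in the gas phase (above the reactant as the data set optimised it on its own), came out 4.2 kcal/mol too large. Set side by side, the barrier in electronic energy at B3LYP-D3/TZVP in the gas phase (above the reactant as the data set optimised it on its own) of the amino member lies 1.2 kcal/mol below that of the methyl member.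

Where does each closure come out in energy? The calculation finds that the reaction energy in electronic energy at B3LYP-D3/TZVP in the gas phase (between the molecules of the two sides, each as the data set optimised it on its own) for the methyl member, 25.6 kcal/mol, is lower than that for the amino member, 30.8 kcal/mol.

What do the two saddle points look like? One thing must be fixed beforehand: the charges are IAO charges and the bond orders are of Wiberg's kind, in the IAO basis, at B3LYP-D3(BJ)/def2-SVP on the data set's geometries. The bond to ask about is the one at the varied carbon, C8-N1. For it, the share of its change in bond order that C8-N1 has made at the transition state of the methyl member, 54%, is larger than that at the transition state of the amino member, 37%. On position, the transition state of the methyl member is central, and the transition state of the amino member is early.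

What charge sits on the two atoms that become bonded? At the carbon that bears the varied group, the charge on C8 at the transition state of the amino member, 0.09 e, is more positive than that at the transition state of the methyl member, 0.00 e. At the nitrogen, the charge on N1 at the transition state of the amino member, -0.40 e, is more negative than that at the transition state of the methyl member, -0.32 e.

Does the charge on N1 go along with the barrier in this pair? In this pair the lower barrier in electronic energy at B3LYP-D3/TZVP in the gas phase goes with the more negative charge on N1 at the transition state.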